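Student: How does `C[O:2][C:8](=O)[CH:7](C)[O:5]O>>C[O:2][CH:7](C)[C:8](=O)[O:5]O` run, and where along the way do its bonds change?

Tutor: Start with what the drawing shows. C8 is the ester carbon: it carries the doubly bonded oxygen and the methoxy oxygen O2, and it is joined to C7. C7 carries a methyl group, a hydrogen and the hydroperoxy group, which is attached through O5. On the right of the arrow the two oxygens have traded places: O2 sits on C7 and O5 sits on C8, and the carbonyl stays on C8. So C7-O2 forms and C8-O5 forms, while C7-O5 breaks and C8-O2 breaks. The reacting atoms form a ring of four atoms at the transition state.

What would you expect from the drawing alone? The forecaster reasoned that such a four-centre exchange would be costly, with nothing to offer strong stabilisation. The forecaster expected O5 to start bonding to C8 while the carbonyl loosened. Only once C8 was partly tetrahedral should O2 lean across to C7 and C7-O5 lengthen. The forecaster concluded that C8-O5 would change ahead of C7-O5. The forecaster reasoned that the two halves would run out of step, so it expected a path in two stages: an addition at C8, then migration and release. The transition state should sit midway, since the forecaster judged reactant and product alike in bonding and energy.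

Now to the calculation. What follows is electronic energy at B3LYP-D3(BJ)/def2-SVP in the gas phase wherever nothing else is named, with each barrier counted from the minimum at the reactant end of the path. By bond order is meant the Wiberg bond order in the IAO basis, by charge the IAO charge.

Take C7-O5 and C8-O2, the two bonds that break, and keep an eye on O2 and O5 across from them. 1% into the stretch of the path in which the bonds change, the electronic energy at B3LYP-D3(BJ)/def2-SVP in the gas phase stands at 19.5 kcal/mol above the minimum at the reactant end of the path; C7-O2 is 2.26 Å long (bond order 0.03), C8-O5 is 2.41 Å long (0.03), C7-O5 is 1.40 Å long (0.96), C8-O2 is 1.48 Å long (0.89).

Where does the transition state lie? The transition state comes at 38% of the stretch of the path in which the bonds change. The blind forecast that the transition state would be central holds: the four forming and breaking bonds have made 50% of their change in bond order at the transition state, on average: by that measure (under 40% early, over 60% late) it is central; where it lies on the way, in per cent of the stretch, is another measure.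

And how do the two breaking bonds compare at that point? C8-O2 is further along than C7-O5 at the transition state.

How high is the climb? The calculation gives a barrier in electronic energy above the minimum at the reactant end of the path at ωB97M-V/def2-TZVP//B3LYP-D3(BJ)/def2-SVP in the gas phase that comes to 94.3 kcal/mol, and beside it a barrier in electronic energy above the minimum at the reactant end of the path at B3LYP-D3(BJ)/def2-SVP in the gas phase that comes to 94.0 kcal/mol. The blind forecast of 47.0 kcal/mol for the barrier in electronic energy above the minimum at the reactant end of the path at B3LYP-D3(BJ)/def2-SVP in the gas phase came out 47.0 kcal/mol too low.

Do the bonds change together or one after the other? The blind forecast that the path would run in two stages does not hold: along the path the bonds change in one stage.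

And in what sequence do they go? The forecast that C8-O5 would change before C7-O5 along the path does not hold: along the path C7-O5 changes before C8-O5. Of the two bonds that break, C8-O2 reaches half of its change at 22% of the stretch of the path in which the bonds change, and C7-O5 reaches half of its change at 34% of that stretch. Of the two bonds that form, C7-O2 reaches half of its change at 40% of that stretch, and C8-O5 reaches half of its change at 60% of that stretch.

Now look at C7-O2 and C8-O5, the two new bonds. 99% into the stretch of the path in which the bonds change, the electronic energy at B3LYP-D3(BJ)/def2-SVP in the gas phase stands at 11.3 kcal/mol above the minimum at the reactant end of the path; C7-O2 is 1.40 Å long (bond order 0.97), C8-O5 is 1.41 Å long (0.91), C7-O5 is 2.38 Å long (0.03), C8-O2 is 2.43 Å long (0.03).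

The point at 99% of that stretch is not the path's end: its energy stands 14.1 kcal/mol above the minimum at the product end of the path. For the whole step the calculation finds a -2.8 kcal/mol reaction energy in electronic energy between the minima at the two ends of the path at B3LYP-D3(BJ)/def2-SVP in the gas phase.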